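Let us draw the two molecules side by side on the board and read them as they stand. In `[O-:5]/[S+:2]=[CH:9]/C1OCCO1` carbon C9 is double-bonded to S2, and S2 carries O5. The formal charges stand plus on S2 and minus on O5. C9 also bears a hydrogen and a five-membered ring with two oxygens in it. The other molecule, `[CH:6]#[C:4]C(F)(F)F`, is an alkyne: C6 carries a hydrogen, and C4 carries the trifluoromethyl group.

Now we ask how these two can join. The three atoms C9, S2 and O5 can close onto the two carbons of the triple bond, and the fork lies in which end meets which. One path is called substituted carbon at carbon, and it runs `C1COC(/[CH:9]=[S+:2]/[O-:5])O1.FC(F)(F)[C:4]#[CH:6]>>FC(F)(F)[C:4]1=[CH:6][O:5][S:2][C@H:9]1C1OCCO1`. There C9-C4 forms and O5-C6 forms. The other path is called substituted carbon at oxygen, and it runs `C1COC(/[CH:9]=[S+:2]/[O-:5])O1.FC(F)(F)[C:4]#[CH:6]>>FC(F)(F)[C:4]1=[CH:6][C@H:9](C2OCCO2)[S:2][O:5]1`. There C9-C6 forms and O5-C4 forms. On both paths C9-S2 drops to a single bond and the triple bond becomes a double bond. The products are `FC(F)(F)[C:4]1=[CH:6][O:5][S:2][C@H:9]1C1OCCO1` and `FC(F)(F)[C:4]1=[CH:6][C@H:9](C2OCCO2)[S:2][O:5]1`. The trifluoromethyl carbon stands next to C9 in the one and next to O5 in the other.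

What would one expect from these structures alone? The forecaster pictured the three atoms as a dipole closing onto the triple bond. The forecaster reasoned that C9 would lead the attack, because that end should carry the largest share of the high-lying occupied orbital. It reasoned that C6 should be the site of that attack, because negative charge would then build on C4 beside the three fluorines. The forecaster argued that the other pairing would force the ring on C9 and the trifluoromethyl group together across a forming bond. The forecaster expected that the substituted carbon at oxygen path would have the lower barrier, and that a clear gap would separate the two.

Unless something else is named, an energy here is an electronic energy at ωB97M-V/def2-TZVP on geometries from B3LYP-D3(BJ)/def2-SVP in the gas phase, and a barrier is counted from the separated molecules. On the order of the two paths, the blind forecast that the substituted carbon at oxygen path would have the lower barrier does not hold: the barrier in electronic energy above the separated molecules at ωB97M-V/def2-TZVP//B3LYP-D3(BJ)/def2-SVP in the gas phase on the substituted carbon at oxygen path, 18.1 kcal/mol, is higher than that on the substituted carbon at carbon path, 16.8 kcal/mol. The blind forecast of 3.0 kcal/mol for the gap by which the substituted carbon at oxygen path would lie below the other, both barriers taken in electronic energy above the separated molecules at ωB97M-V/def2-TZVP//B3LYP-D3(BJ)/def2-SVP in the gas phase, came out 4.3 kcal/mol too large.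

Now we walk each path to its transition state, where the reacting atoms form a ring of five atoms. For the progress of the new bonds, the bond orders are of Wiberg's kind, in the IAO basis, at B3LYP-D3(BJ)/def2-SVP. We begin with the pairing of C9 and C4. The new bonds stand at 2.31 Å for C9-C4 and 2.05 Å for O5-C6 at the transition state of the substituted carbon at carbon path. By bond order, C9-C4 has covered 29% of the way to its product bond order, and O5-C6 has covered 29% of the way to its product bond order. O5-C6 and C9-C4 are about equally far along at the transition state of the substituted carbon at carbon path. We turn to the other pairing, whose new bonds stand at 2.19 Å for C9-C6 and 2.16 Å for O5-C4 at the transition state of the substituted carbon at oxygen path. By bond order, C9-C6 has covered 34% of the way to its product bond order, and O5-C4 has covered 25% of the way to its product bond order. The transition state is early in both paths.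

Now we set the two barriers side by side. The substituted carbon at carbon path is favoured over the substituted carbon at oxygen path, of the paths computed, and the barrier in electronic energy above the separated molecules at ωB97M-V/def2-TZVP//B3LYP-D3(BJ)/def2-SVP in the gas phase of the substituted carbon at oxygen path lies 1.3 kcal/mol above that of the substituted carbon at carbon path. For a second look at the same pair, the barrier in electronic energy above the separated molecules at B3LYP-D3(BJ)/def2-SVP in the gas phase on the substituted carbon at carbon path, 6.0 kcal/mol, is lower than that on the substituted carbon at oxygen path, 7.7 kcal/mol. And the two products? The reaction energy in electronic energy between the separate, relaxed molecules of the two sides at ωB97M-V/def2-TZVP//B3LYP-D3(BJ)/def2-SVP in the gas phase on the substituted carbon at oxygen path, -60.7 kcal/mol, is higher than that on the substituted carbon at carbon path, -64.2 kcal/mol.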